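Question: for the reaction below, how high is the barrier and how long are the changing bonds at the transition state? The drawn structures are `O=C(O)[C@@H](CC(=C)C(O)=O)[OH:2].c1c(N2CCCC2)cc[n+:1]([C:8](=O)C(C)C)c1.C([C:6]([O-:9])=O)(C)C>>[C:8](=O)(C(C)C)[O:2][C@H](CC(=C)C(=O)O)C(=O)O.CC([C:6]([OH:9])=O)C.N1(CCCC1)c1cc[n:1]cc1`. In kind, the step is an acyl transfer from an acyl pyridinium ion to an alcohol, with a carboxylate taking the proton.

On the left, O2 carries H2 in the hydroxyl group of the substrate, on a carbon that also bears a carboxylic acid group. C8 is the carbonyl carbon of the isobutyryl group, bonded to the ring nitrogen N1 of the isobutyryl pyrrolidinopyridinium, which carries a formal positive charge. The pyrrolidine ring stands on the six-membered ring opposite N1. O9 is the negatively charged oxygen of the isobutyrate, and C6 is its carboxylate carbon. On the right, O2-C8 and H2-O9 are new bonds, while C8-N1 and O2-H2 are lost.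

The forecaster had the drawings, the changing bonds, the method and the questions, and no number. The forecaster pictured the reactants in the gas phase as a tightly bound ion pair. The forecaster reasoned that part of this stabilisation must be given up, because charge separation would be relieved only in the neutral products. The forecaster judged the acylpyridinium a very strong acylating agent and thought the pyrrolidino group would temper it only moderately. The carboxylate was thought to make the hydroxyl oxygen much more nucleophilic. The forecaster argued that the neighbouring acid group would reduce that nucleophilicity and make the proton easier to remove. The forecaster concluded with one figure for the barrier.

The forecaster expected C8-N1 to be stretched at the transition state, since the carbon should become tetrahedral and the pyridine should be a good leaving group. The forecaster reasoned that attack by oxygen should lead the loss of the pyridine, and it concluded that this bond would stop short of full departure. For the proton, the forecaster expected H2 to have moved well towards O9, since a free alkoxide would be too basic to develop without that. Carboxylate basicity and the ion-pair attraction were thought to favour a nearly transferred proton, one shared with O2.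

For the energies, counting starts at the minimum on the reactant side, in gas-phase electronic energy; in that minimum the molecules lie together as one complex. Both geometries and energies are those of OrbMol v2 (a neural network potential). The potential was built to copy ωB97M-V with def2-TZVPD. Electronic energies were corrected by a small network trained on related steps at the potential's target DFT level.

For this step the calculation arrives at an activation barrier of 17.8 kcal/mol. The blind guess of 13.0 kcal/mol for the barrier proved 4.8 kcal/mol too low. The step as a whole has a -8.8 kcal/mol reaction energy, between the minima at either end, the products staying together as one complex. The start is one located arrangement of the partners, in one conformer, which need not be the lowest.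

Now the geometry, where Wiberg bond orders stem from GFN2-xTB. At O2-C8, the saddle point shows O2-C8 at 1.89 Å at the transition state with an O2-C8 bond order of 0.38. The product has O2-C8 at 1.37 Å at the path's product end.

At C8-N1, the reactant has C8-N1 of length 1.46 Å at the path's reactant end. The transition state pairs a C8-N1 bond order of 0.80 in the transition state with a C8-N1 length of 1.54 Å in the transition state. The forecast of 1.72 Å for C8-N1 ended up 0.18 Å too long.

In the isobutyrate, the saddle point has a C6-O9 bond order of 1.29. Around the proton, the reactant has O2-H2 measuring 0.99 Å at the path's reactant end. The optimised saddle point shows O2-H2 measuring 1.34 Å in the transition structure and an O2-H2 bond order of 0.25. On the other side of H2 stand an H2-O9 bond order of 0.57 and an H2-O9 distance of 1.10 Å at the saddle. The forecast of 1.15 Å for H2-O9 turned out 0.05 Å too long. Electronic energies contain no zero-point energy, while a hydrogen moves in this step. A hydrogen bond that is not drawn joins a hydroxyl hydrogen that stays on its atom to an oxygen (one bond from C6) at all three points. At the end of this path the pyridine has left the carbon; a shallow tetrahedral adduct on the way is not ruled out at the reference level.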